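`C[C@:6]1([N+](=O)[O-])[CH:5]=[CH:2][CH2:7]1>>C/[C:6]([N+](=O)[O-])=[CH:5]\[CH:2]=[CH2:7]`

`CC(C)(C)O[C@:6]1(C)[CH:5]=[CH:2][CH2:7]1>>CC(C)(C)O/[C:6](C)=[CH:5]/[CH:2]=[CH2:7]`

Each of the two reactions drawn here, read from left to right, is an electrocyclic ring opening of a cyclobutene.

What stays the same in both reactions is the ring: each starts from a cyclobutene, a four-membered carbon ring with one double bond. Its atoms run C6, C5, C2, C7 around the ring; C5 and C2 carry the double bond, C7 is a methylene carbon, and C6 bears a methyl group and has no hydrogen. In the nitro member and in the tert-butoxy member alike, C6-C7 is the one bond that breaks, and no atoms that were apart become bonded. C5-C2 drops to a single bond, C6-C5 rises to a double bond, and C2-C7 rises to a double bond. The group that is changed sits on C6, an atom that loses a bond: the nitro member has a nitro group there, joined through nitrogen, and the tert-butoxy member has a tert-butoxy group, joined through oxygen. The group's own atoms take no part in the bonds that change as drawn. The ring is gone in both products. Each is an open-chain conjugated diene running C7, C2, C5, C6, with a methylene end at C7 and with C6 bearing the methyl group and the changed group: a nitro-substituted diene from the nitro member, a tert-butoxy-substituted diene from the tert-butoxy member.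

The two barriers have one kind of zero: the reactant at its lowest located minimum; two barriers that lie 1.0 kcal/mol or less apart count as too close to call; each structure is the one optimised at B3LYP-D3(BJ)/def2-SVP, whatever the level of its energy; the barriers are told in electronic energy, in the gas phase.

The nitro member comes to a barrier of 35.5 kcal/mol at B3LYP/def2-SVP, the tert-butoxy member to one of 24.9 kcal/mol, a gap of 10.6 kcal/mol with the tert-butoxy member as the lower.

At B3LYP-D3(BJ)/def2-SVP the barrier is 35.2 kcal/mol for the nitro member and 24.6 kcal/mol for the tert-butoxy member; the gap is 10.6 kcal/mol, and the lower barrier is the tert-butoxy member's.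

The barriers move by -0.3 kcal/mol for the nitro member and by -0.3 kcal/mol for the tert-butoxy member between B3LYP/def2-SVP and B3LYP-D3(BJ)/def2-SVP: taken as the tert-butoxy member's barrier less the nitro member's, the gap is -10.6 kcal/mol before the change and after, no move to the tenth.

Taking the counted pairs of the class together, 177 pairs of 120 reactions, a single barrier moves by a median of 0.7 kcal/mol, the gap of a pair by a median of 0.1 kcal/mol, signs left aside; eight of ten gaps keep within 0.8 kcal/mol; of the 113 pairs whose gap is called at B3LYP/def2-SVP, the order is kept at B3LYP-D3(BJ)/def2-SVP by 107, turned round by none and too close to call for 6; this pair is one of those counted.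

If a further pair of this class is in question, what the gap is at B3LYP/def2-SVP serves as the estimate at B3LYP-D3(BJ)/def2-SVP, and 0.8 kcal/mol is what eight of ten keep within; against a gap's 0.1 kcal/mol, a barrier's own median move is 0.7 kcal/mol: twice as much or more; these numbers leave aside how near either level comes to the truth.

Here the gap moves by 0.0 kcal/mol and so lies within the 0.8 kcal/mol that eight of ten keep; and the order stands: the lower barrier is the tert-butoxy member's at B3LYP/def2-SVP and at B3LYP-D3(BJ)/def2-SVP.

How often such an estimate holds was counted on some computed cases of the class; for further cases it may hold less often.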